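The ring of atoms in which the bonds change stands at the saddle point of this step: `C[CH:8]([C:1]#N)[C:7](N)=[O:9]>>C/[CH:8]=[C:7](/N)[O:9][C:1]#N`.

A class here gathers steps in which the same bonds change; in this step a carbon-oxygen bond forms, a carbon-carbon bond breaks, a carbon-carbon single bond becomes a double bond and a carbon-oxygen double bond becomes a single bond; its fellow members are steps that start from one molecule, from two public data sets, recomputed here.

For the class it counts which bonds change and which of them share an atom, nothing else in the molecule; no member has more than 10 non-hydrogen atoms.

What is the starting molecule? It is one open-chain amide. C7 is the amide carbon: it bears the amino group and a double bond to O9. C8 is bonded to C7 and carries a methyl group, one hydrogen and the cyano group, attached through its carbon C1.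

Which atoms make up the ring? At the saddle point C1, C8, C7 and O9 form a ring of four atoms, in which C1 and C7 each stand between C8 and O9.

Which bonds change in that ring? C1-O9 forms and C8-C1 breaks. C8-C7 rises to a double bond, and C7-O9 drops to a single bond.

What is new in the product? It is again one open-chain molecule, now with a carbon-carbon double bond between C8 and C7 and a new bond from oxygen to the cyano group. C8 now bears the methyl group and one hydrogen. C7 bears the amino group and O9, and O9 stands between C7 and C1 as a bridge of one atom.

In this class one molecule passes through the saddle point; level, geometries and harmonic frequencies: B3LYP-D3(BJ)/def2-SVP; an ideal gas, 298.15 K, 1 atm; barriers count from the minimum at the reactant end of the path.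

A free energy of activation holds more than the electronic barrier: the changes in zero-point energy and thermal enthalpy, and the entropy change times minus the temperature.

This step has an electronic barrier of 87.1 kcal/mol; in free energy it stands at 86.4 kcal/mol: a correction of -0.7 kcal/mol.

244 steps counted for the class: a median correction of -1.8 kcal/mol, four in five between -3.2 kcal/mol and -0.4 kcal/mol; this step's correction lies inside that range.

A margin of 1.4 kcal/mol around the electronic barrier less 1.8 kcal/mol took in at least four in five of these steps: keep it for a further step.

The rule's answer for this step is 85.3 kcal/mol, the calculated barrier 86.4 kcal/mol; they part by 1.1 kcal/mol: inside the margin.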